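Student: Here is the step, `COc1cc(cc(OC)c1)[C@H]1[C@@H](c2c(cc(cc2[C:2]1=[CH2:6])OC)OC)c1ccc(OC)cc1.C[C:8](C)C>>[C@@H]1(c2cc(cc(OC)c2)OC)[C:2](c2cc(cc(OC)c2[C@H]1c1ccc(OC)cc1)OC)[CH2:6][C:8](C)(C)C`: which bonds change, and how hard is it?

Tutor: Take the bonds in turn. C6-C8 forms, and C6-C2 becomes a single bond; the drawing marks no bond as breaking. In kind, the step is an attack of a carbon radical at the unsubstituted end of a vinyl arene. Now look at the atoms involved. C8 is the radical carbon of the tert-butyl radical and carries three methyl groups. C6 is the methylene carbon of the substrate, with two hydrogens. C2 belongs to a five-membered ring: it is bonded to a carbon of the fused benzene ring, which bears two methoxy groups, and to a ring carbon bearing a dimethoxyphenyl group. In the product, as drawn, C2 carries the unpaired electron.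

Two questions are open. How close are C6 and C8 in the transition structure, and how long is C6-C2 there? How high does the barrier lie?

The substrate's double bond comes out with C6-C2 of length 1.33 Å in the path's first minimum. For the forming bond, the calculation yields a C6-C8 distance of 2.36 Å at the saddle, beside C6-C2 measuring 1.35 Å in the transition state. The other side of the step has a C6-C8 separation of 1.55 Å at the path's end, and C6-C2 at 1.49 Å in the path's last minimum.

We now need energies; note the setting: gas-phase electronic energy, with barriers measured from the complex of the two partners. OrbMol v2 (a neural network potential) supplied both energies and geometries. For the height you asked about, the computation shows a barrier that comes to 5.4 kcal/mol. And where does the step finish? It comes with a reaction energy that comes to -28.4 kcal/mol from one end of the path to the other. Only one starting arrangement and conformer of the partners was followed. The potential approximates ωB97M-V in def2-TZVPD.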